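`[H]/[N:5]=[C:8](\OCC=C)[CH2:7][CH3:4]`

Before trusting any number, look at what the drawing alone commits us to. The bonds that form or break lie in a ring of five atoms: N5, C8, C7, C4 and H4. In the reactant `[H]/[N:5]=[C:8](\OCC=C)[CH2:7][CH3:4]` the imine nitrogen N5 is doubly bonded to C8, C8 carries the allyloxy group and the ethyl chain, and H4 sits on the terminal carbon C4 of that chain. The products are `C=CC/[O+]=[C-:8]\[NH2:5]` and ethene, `[CH2:4]=[CH2:7]`. Reading one side against the other, N5-H4 forms, C4-H4 breaks and C7-C8 breaks, N5-C8 drops to a single bond, the bond from C8 to oxygen becomes double as drawn, and C7-C4 rises to a double bond in the ethene that leaves. The whole change is written as `[H]/[N:5]=[C:8](\OCC=C)[CH2:7][CH3:4]>>C=CC/[O+]=[C-:8]\[NH2:5].[CH2:4]=[CH2:7]`.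

What has to be known next? Where do the atoms stand at given points of the path, and what is the energy there? Where on the path does the transition state lie? How high is the barrier? Does the hydrogen leave C4 while it arrives at N5, or does one of these events come apart from the other?

Two conventions are needed to read any answer. On the bonds, by bond order is meant the Wiberg bond order in the IAO basis, by charge the IAO charge. On the energies, barriers are counted from the minimum at the reactant end of the path; unless something else is named they are given in electronic energy, in the gas phase, at B3LYP-D3(BJ)/def2-SVP.

Start near the reactant end and look at the hydrogen between its two partners, and at the carbon-carbon bond that holds the ethyl chain to C8. The calculation places the molecule as follows: 25% into the stretch of the path in which the bonds change, the electronic energy at B3LYP-D3(BJ)/def2-SVP in the gas phase stands at 48.8 kcal/mol above the minimum at the reactant end of the path; N5-H4 is 1.70 Å long (bond order 0.11), C7-C8 is 1.96 Å long (0.80), C4-H4 is 1.11 Å long (0.81).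

A sceptic now asks where the top of the path is. According to the calculation, the transition state lies at 46% of the stretch of the path in which the bonds change. How high is it? The calculation gives a barrier of 75.2 kcal/mol in electronic energy above the minimum at the reactant end of the path at B3LYP-D3(BJ)/def2-SVP in the gas phase. One method alone is thin evidence for a height, and a second treatment on the same geometry gives a barrier of 78.4 kcal/mol in electronic energy above the minimum at the reactant end of the path at ωB97M-V/def2-TZVP//B3LYP-D3(BJ)/def2-SVP in the gas phase.

What lies beyond the top? The things to look at are again the hydrogen, now in relation to N5, and the distance between C8 and the departing two-carbon unit. On the product side of the path, 75% into the stretch of the path in which the bonds change, the electronic energy at B3LYP-D3(BJ)/def2-SVP in the gas phase stands at 70.7 kcal/mol above the minimum at the reactant end of the path; N5-H4 is 1.03 Å long (bond order 0.82), C7-C8 is 2.33 Å long (0.20), C4-H4 is 2.08 Å long (0.06).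

One question is still open: the transfer of the hydrogen involves two bonds, one made and one given up, and single points do not say how the two relate over the whole course. For that the calculation follows both bond orders, and it finds that along the path C4-H4 and N5-H4 change together.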